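Student: For `CO[c:6]1[cH:3][cH:8]o[cH:7]1.Clc1ccc(C[CH:5]=[O:2])cc1>>CO[C:6]1=[CH:3][C@@H:8]2O[C@H:7]1[O:2][C@@H:5]2Cc1ccc(Cl)cc1`, which bonds change, how high is the barrier, and what does the transition state look like?

Tutor: Seeing only the structures, the forecaster thought that the furan ring would serve as the diene and that the carbonyl group of the aldehyde would serve as the two-atom partner. As drawn, from left to right, this step is a hetero-Diels-Alder reaction of a diene with a heterodienophile. Partner A is `CO[c:6]1[cH:3][cH:8]o[cH:7]1`, which bears C3, C6, C7 and C8, and partner B is `[O:2]=[CH:5]Cc1ccc(Cl)cc1`, which bears O2 and C5.

Let us read the drawing slowly, since anyone can do that part by eye. Two bonds form, C8-C5 and C7-O2. C5-O2 drops to a single bond. In the old furan ring, C8-C3 and C6-C7 each drop to a single bond, and C3-C6 rises to a double bond. The methoxy group stays on C6, and in the product C7 is joined to both the ring oxygen and O2.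

What would such a change cost? The forecaster reasoned that the furan would be reluctant to give up the special stabilisation of its ring. It argued that this loss would be paid at the transition state and that an aldehyde would be a sluggish partner. The barrier was expected to carry both costs.

Next come the two new bonds. The forecaster expected C7-O2 to be the more developed of them. That bond should be the tighter one because carbon-oxygen bonds would be shorter by nature and because the polar carbonyl would pull it along. C8-C5 should stand at the greater distance, with the benzyl group dragging on it. The forecaster concluded that the transition state would be central, neither early nor late.

Now we can open the calculation, beginning with geometry. The transition state is endo, and the reacting atoms form a ring of six atoms. For the new carbon-carbon link, the optimised structure has C8-C5 at 1.82 Å at the transition state. The forecast of 2.30 Å for C8-C5 was 0.48 Å too long. The new carbon-oxygen link stands at C7-O2 at 2.05 Å. The forecast of 2.05 Å for C7-O2 was exactly right, which counts as a hit. For scale, the finished ring system has C8-C5 at 1.57 Å at the product end of the path and C7-O2 at 1.45 Å.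

How far have those bonds come? The charges are IAO charges and the bond orders are of Wiberg's kind, in the IAO basis, at B3LYP-D3(BJ)/def2-SVP. The saddle point shows C8-C5 with a bond order of 0.63 at the transition state and C7-O2 with a bond order of 0.35. C8-C5 stands at 67% of its change in bond order, and C7-O2 stands at 38% of its change in bond order. At the transition state, C7-O2 is less advanced than C8-C5. The blind forecast that C7-O2 would be the more developed bond does not hold. The old ring shows C3-C6 with a bond order of 1.50 at the transition state, C8-C3 with a bond order of 1.19 and C6-C7 with a bond order of 1.20, and the carbonyl shows C5-O2 with a bond order of 1.32. The two forming bonds have made 52% of their change in bond order on average. The blind forecast that the transition state would be central holds: the transition state is central. The path has a single stage.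

Let us follow the electrons as well. Between the molecules, partner A has given up 0.32 e of charge at the transition state, and partner B has taken up 0.32 e of charge at the transition state. The carbonyl oxygen carries a charge of -0.38 e on O2 at the reactant end of the path and then a charge of -0.52 e on O2 at the transition state.

That leaves the energies. The setting, unless another is named: electronic energy with zero-point energy, PBE0-D3(BJ)/def2-SVP//B3LYP-D3(BJ)/def2-SVP, the gas phase, with a barrier measured from the separated molecules. For the frontier orbitals, the gap from the HOMO of partner B to the LUMO of partner A at B3LYP-D3(BJ)/def2-SVP, 7.0 eV, is larger than the gap from the HOMO of partner A to the LUMO of partner B at B3LYP-D3(BJ)/def2-SVP, 5.0 eV. Bending each molecule into its saddle-point shape has a price, and the electronic distortion energy of partner A at B3LYP-D3(BJ)/def2-SVP in the gas phase, 30.6 kcal/mol, is larger than that of partner B, 22.9 kcal/mol. Against that price stands an electronic interaction energy of -34.1 kcal/mol between the two distorted partners at the transition state at B3LYP-D3(BJ)/def2-SVP in the gas phase. Over the whole step, the calculation reports a -6.1 kcal/mol reaction energy at PBE0-D3(BJ)/def2-SVP//B3LYP-D3(BJ)/def2-SVP in the gas phase, in electronic energy with zero-point energy, between the separate, relaxed molecules of the two sides.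

Finally, your question about the climb. One figure for it is a 19.3 kcal/mol barrier at B3LYP-D3(BJ)/def2-SVP in the gas phase, in electronic energy, above the separated molecules. The figure in our chosen setting is an 18.0 kcal/mol barrier at PBE0-D3(BJ)/def2-SVP//B3LYP-D3(BJ)/def2-SVP in the gas phase, in electronic energy with zero-point energy, above the separated molecules. The blind forecast of 26.0 kcal/mol for the barrier in electronic energy with zero-point energy above the separated molecules at PBE0-D3(BJ)/def2-SVP//B3LYP-D3(BJ)/def2-SVP in the gas phase was 8.0 kcal/mol too high.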